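We begin with the ring of five atoms in which the bonds change, and the reaction as drawn is `N#CC/[CH:7]=[S+:9]/[O-:4].CC[C:2]#[C:6]C(=O)OC>>CC[C:2]1=[C:6](C(=O)OC)[O:4][S:9][C@@H:7]1CC#N`. Going round that ring we meet C7, S9 and O4 of the sulfine `N#CC/[CH:7]=[S+:9]/[O-:4]`, then C6 and C2 of the alkyne `CC[C:2]#[C:6]C(=O)OC`. C7-C2 is a new bond and O4-C6 is a new bond, so the two ends of the three-atom chain are tied to the two ends of the triple bond. C7-S9 drops to a single bond. C2-C6 is drawn as a triple bond on the left and as a ring double bond on the right, with the ethyl group on C2 and the ester group on C6. As drawn, from left to right, this step is a 1,3-dipolar cycloaddition of a sulfine (a thiocarbonyl oxide) to an alkyne.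

Three things are open for us. How high is the barrier of this step? In which kind of energy do we quote it? From which starting point do we count it?

We need a convention before any number goes on the board: unless something else is named, an energy here is an electronic energy at ωB97M-V/def2-TZVP on geometries from B3LYP-D3(BJ)/def2-SVP in the gas phase, and a barrier is counted from the separated molecules. For this saddle point the calculation gives a barrier in electronic energy above the separated molecules at ωB97M-V/def2-TZVP//B3LYP-D3(BJ)/def2-SVP in the gas phase that comes to 20.8 kcal/mol.

Now we walk from one kind of energy to the next, and we keep the separated molecules as our zero. Zero-point energy is the first stop, where we write a barrier in electronic energy with zero-point energy above the separated molecules at ωB97M-V/def2-TZVP//B3LYP-D3(BJ)/def2-SVP in the gas phase that comes to 21.7 kcal/mol. Enthalpy is the next stop, and the board now carries a barrier in enthalpy above the separated molecules at ωB97M-V/def2-TZVP//B3LYP-D3(BJ)/def2-SVP in the gas phase that comes to 21.3 kcal/mol. Free energy comes next, with a barrier in free energy (harmonic, 1 atm) above the separated molecules at ωB97M-V/def2-TZVP//B3LYP-D3(BJ)/def2-SVP in the gas phase that comes to 35.2 kcal/mol. The low modes get their own line, and for them we note a barrier in free energy (low modes after Grimme, 1 atm) above the separated molecules at ωB97M-V/def2-TZVP//B3LYP-D3(BJ)/def2-SVP in the gas phase that comes to 35.8 kcal/mol. A standard state says at which pressure or concentration each species is counted, and for a dissolved species that reference is a fixed concentration. On that footing we write a barrier in free energy (harmonic, 1 M) above the separated molecules at ωB97M-V/def2-TZVP//B3LYP-D3(BJ)/def2-SVP in the gas phase that comes to 33.3 kcal/mol. Beside it stands a barrier in free energy (low modes after Grimme, 1 M) above the separated molecules at ωB97M-V/def2-TZVP//B3LYP-D3(BJ)/def2-SVP in the gas phase that comes to 34.0 kcal/mol.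

All of these count from the separated molecules. A second place to start gives us a barrier in electronic energy above the complex of the two partners at ωB97M-V/def2-TZVP//B3LYP-D3(BJ)/def2-SVP in the gas phase that comes to 29.3 kcal/mol. Its counterpart among the free energies is a barrier in free energy (low modes after Grimme, 1 atm) above the complex of the two partners at ωB97M-V/def2-TZVP//B3LYP-D3(BJ)/def2-SVP in the gas phase that comes to 30.1 kcal/mol. How far apart do the two zeros lie? Counted from the complex of the two partners the barrier in electronic energy at B3LYP-D3(BJ)/def2-SVP in the gas phase is 12.8 kcal/mol higher than counted from the separated molecules. Keep basis-set superposition in mind: with a double-zeta basis, partners that sit close use each other's basis functions, so the complex and the saddle point both come out a few kcal/mol too low relative to the separated molecules.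

Where does the step lead, once the ring of `CCC1=C(C(=O)OC)OS[C@@H]1CC#N` is closed? The step has a reaction energy of -54.8 kcal/mol in electronic energy between the minima at the two ends of the path at B3LYP-D3(BJ)/def2-SVP in the gas phase. We also note a reaction energy of -46.8 kcal/mol in electronic energy between the minima at the two ends of the path at ωB97M-V/def2-TZVP//B3LYP-D3(BJ)/def2-SVP in the gas phase.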